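`COC(OC)[C:1](=[O:9])[N:6](C)[SiH3:2]`

Si2-O9 has to form and Si2-N6 has to break in the step `COC(OC)[C:1](=[O:9])[N:6](C)[SiH3:2]>>COC(OC)/[C:1]([O:9][SiH3:2])=[N:6]\C`. As drawn, from left to right, this step is a 1,3-shift of a silyl group from nitrogen to oxygen.

What is the molecule on the left? It is an amide with a silyl group on its nitrogen. C1 is the carbonyl carbon, double-bonded to O9 and single-bonded to N6. N6 has three neighbours, namely C1, a methyl group and Si2, and it carries no hydrogen. Si2 bears three hydrogens beside its bond to N6. The remaining bond of C1 leads to a dimethoxymethyl group, a carbon with one hydrogen and two methoxy groups.

And the molecule on the right? It is a silyl imidate. O9 is single-bonded to both C1 and Si2, and it links the carbon to the silicon. N6 has two neighbours, C1 and the methyl group.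

What else differs between the two drawings? C1-O9 drops to a single bond, and N6-C1 rises to a double bond.

Does anything enter, leave or carry a charge? The two sides are isomers, and neither has a formal charge on any atom.

One set of geometries, optimised at B3LYP-D3(BJ)/def2-SVP, serves both levels; by reaction energy is meant the difference between the reactant and the product, each at its lowest located minimum; all energies are electronic energies in the gas phase. For this step the calculation gives a reaction energy of 7.7 kcal/mol at B3LYP-D3(BJ)/def2-SVP and of 5.3 kcal/mol at B3LYP-D3(BJ)/def2-TZVP: the reaction energy shifts by -2.4 kcal/mol. In this class, with 198 steps counted, the median shift is -1.7 kcal/mol, with eight of ten between -2.3 kcal/mol and -1.5 kcal/mol; this step is among those counted and lies under that span. With a further step of this class in hand, the estimate of the reaction energy at B3LYP-D3(BJ)/def2-TZVP is the value at B3LYP-D3(BJ)/def2-SVP less 1.7 kcal/mol, usually to within 0.6 kcal/mol (how far that span reaches from its median); the margin tells how well the one level can stand in for the other in this class, not how accurate either is. This step by the rule: 7.7 kcal/mol less 1.7 kcal/mol comes to 6.0 kcal/mol, where B3LYP-D3(BJ)/def2-TZVP gives 5.3 kcal/mol; the two values lie 0.7 kcal/mol apart, outside the margin.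

How often such an estimate holds was counted on some computed cases of the class; for further cases it may hold less often.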